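Note to self, reading the drawing. In `O=c1o[cH:9][cH:3][cH:6][cH:7]1` the ring oxygen sits on C9 and the carbonyl carbon sits on C7, while C3 and C6 lie between them; each of these four ring carbons carries one hydrogen. In `c1cc([CH:5]=[CH2:1])ccn1` the pyridine ring sits on C5, joined through the ring carbon opposite the nitrogen, and C5 carries one hydrogen; C1 is the methylene end, with two hydrogens. The whole step as drawn: `O=c1o[cH:9][cH:3][cH:6][cH:7]1.c1cc([CH:5]=[CH2:1])ccn1>>O=C1O[C@H:9]2[CH:3]=[CH:6][C@@H:7]1[CH2:1][C@H:5]2c1ccncc1`. The step drawn here, read from left to right, is a Diels-Alder reaction of a 2-pyrone with an alkene.

The product is one bicyclic lactone holding both partners. Written with localised bonds, the pyrone has double bonds at C3-C9 and C7-C6, with C6-C3 single between them; the alkene has its double bond at C1-C5. On the product side C7-C1 forms, tying the ring carbon beside the carbonyl to the methylene end. C9-C5 forms as well, tying the ring carbon beside the ring oxygen to the carbon that bears the pyridine ring. C1-C5 drops to a single bond. C3-C9 and C7-C6 each drop to a single bond. C6-C3 rises to a double bond. In the product C9 carries the ring oxygen, C3, C5 and one hydrogen; C7 carries the carbonyl carbon, C6, C1 and one hydrogen. C5 carries C9, C1, the pyridine ring and one hydrogen, and C1 is a methylene between C5 and C7. C9 and C7 are the bridgeheads, linked by three bridges of two atoms each: the ring oxygen with the carbonyl carbon, C3 with C6, and C5 with C1. C9, C7 and C5 are drawn as stereocentres.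

The two levels differ in how the energy is computed, not in the structures: the geometries are those of B3LYP-D3(BJ)/def2-SVP; by reaction energy is meant the difference between the separate, relaxed molecules of the two sides; the comparison is of electronic energies in the gas phase. For this step the calculation gives a reaction energy of -25.1 kcal/mol at M06-2X/def2-TZVP and of -29.0 kcal/mol at ωB97M-V/def2-TZVP, a shift of -3.9 kcal/mol. In this class, with 317 steps counted, the same change of level shifts the reaction energy by -4.1 kcal/mol in the median, by -4.7 kcal/mol to -3.5 kcal/mol in eight of ten; this step is among those counted and lies inside that span. For a further step of this class, take 4.1 kcal/mol off its reaction energy at M06-2X/def2-TZVP to estimate the one at ωB97M-V/def2-TZVP, usually to within 0.6 kcal/mol (how far that span reaches from its median); what the margin covers is the shift's spread among the counted steps, not the error of either level. For this step the rule yields -25.1 kcal/mol less 4.1 kcal/mol, that is -29.2 kcal/mol; at ωB97M-V/def2-TZVP the calculation gives -29.0 kcal/mol; the difference, 0.2 kcal/mol, is inside the margin.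

How often such an estimate holds was counted on some computed cases of the class; for further cases it may hold less often.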